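The diene `F/[CH:3]=[CH:5]/[CH:1]=[CH2:7]` carries a fluorine on its end carbon C3, and its other end, C7, is an unsubstituted methylene. The aldehyde `Clc1ccccc1[CH:6]=[O:2]` bears a 2-chlorophenyl group on its carbonyl carbon C6, with the chlorine on the ring position next to the point of attachment. In the second member, `C1CC([CH:6]=[O:2])C1` bears a cyclobutyl group on that same carbon. The drawn reaction `F/[CH:3]=[CH:5]/[CH:1]=[CH2:7].Clc1ccccc1[CH:6]=[O:2]>>F[C@@H:3]1[CH:5]=[CH:1][CH2:7][C@H:6](c2ccccc2Cl)[O:2]1` shows two new bonds: C7-C6 forms and C3-O2 forms, so a ring of six atoms closes. Along the way C1-C5 rises to a double bond, while C5-C3, C7-C1 and C6-O2 each drop to a single bond. The two reactions differ only in the group on C6, an atom that gains a bond.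

The forecaster reasoned that the barrier would fall as the carbonyl carbon became more electrophilic. It expected the aromatic ring to conjugate with the carbonyl and the chlorine to withdraw further by induction. The saturated cyclobutyl group was expected to do neither. The forecaster reasoned that this activation would outweigh any penalty from the ortho chlorine. The forecaster concluded that the 2-chlorophenyl member would have the lower barrier. The forecaster guessed a figure for the gap as well.

What follows is electronic energy at ωB97M-V/def2-TZVP on geometries from B3LYP-D3(BJ)/def2-SVP in the gas phase, with each barrier counted from the separated molecules, wherever nothing else is named. The blind forecast that the 2-chlorophenyl member would have the lower barrier holds: the barrier in electronic energy above the separated molecules at ωB97M-V/def2-TZVP//B3LYP-D3(BJ)/def2-SVP in the gas phase for the cyclobutyl member, 21.6 kcal/mol, is higher than that for the 2-chlorophenyl member, 19.5 kcal/mol. On the size of the difference, the blind forecast of 3.0 kcal/mol for the gap by which the 2-chlorophenyl member would lie below the other, both barriers taken in electronic energy above the separated molecules at ωB97M-V/def2-TZVP//B3LYP-D3(BJ)/def2-SVP in the gas phase, came out 0.9 kcal/mol too large, which counts as a hit. In the calculation, the barrier in electronic energy above the separated molecules at ωB97M-V/def2-TZVP//B3LYP-D3(BJ)/def2-SVP in the gas phase of the cyclobutyl member lies 2.1 kcal/mol above that of the 2-chlorophenyl member.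

The group stands on C6. The bond to examine at the transition state is C7-C6, which ends on that carbon. By bond order is meant the Wiberg bond order in the IAO basis, at B3LYP-D3(BJ)/def2-SVP. The two members are about the same in the C7-C6 distance and the mean share of their change in bond order that the two forming bonds have made, all at the transition state. The other new bond, C3-O2, closes at the carbonyl oxygen. For this bond, C3-O2 at the transition state of the 2-chlorophenyl member, 1.96 Å, is shorter than that bond at the transition state of the cyclobutyl member, 2.01 Å. How evenly do the two new bonds develop? The synchronicity at the transition state of the 2-chlorophenyl member, 0.90, is larger than that at the transition state of the cyclobutyl member, 0.82.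

The step ends in the six-membered rings `F[C@@H]1C=CC[C@H](c2ccccc2Cl)O1` and `F[C@@H]1C=CC[C@H](C2CCC2)O1`. For these two products, the reaction energy in electronic energy between the separate, relaxed molecules of the two sides at ωB97M-V/def2-TZVP//B3LYP-D3(BJ)/def2-SVP in the gas phase for the 2-chlorophenyl member, -30.9 kcal/mol, is higher than that for the cyclobutyl member, -35.9 kcal/mol. Returning to the barriers, the barrier in electronic energy above the separated molecules at B3LYP-D3(BJ)/def2-SVP in the gas phase for the cyclobutyl member, 16.8 kcal/mol, is higher than that for the 2-chlorophenyl member, 14.4 kcal/mol.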